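Let us put the step on the board: `C=C(c1cccc(C#N)c1)/[CH:3]=[CH:1]\[CH:2]=[CH:5]/[CH3:8]>>C=C(c1cccc(C#N)c1)[CH2:3]/[CH:1]=[CH:2]\[CH:5]=[CH2:8]`. H8-C3 forms and H8-C8 breaks, so H8 moves from the methyl carbon C8 to C3. C3 is joined to the carbon that bears the cyano-substituted ring and a methylene end. Along the chain, C8-C5 rises to a double bond and C2-C1 rises to a double bond. C5-C2 drops to a single bond, and C1-C3 drops to a single bond. C8 finishes as a methylene end, and C3 finishes with two hydrogens.

The step drawn here, read from left to right, is a [1,5]-sigmatropic hydrogen shift.

We write three questions beside the drawing. How high is the saddle point above the reactant? What becomes of that number as we pass from one kind of energy to the next? And where does the step end?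

Before any energy goes on the board, we fix one convention: the level is ωB97M-V/def2-TZVP//B3LYP-D3(BJ)/def2-SVP in the gas phase and the energies are given in electronic energy, unless something else is named; a barrier is counted from the reactant at its lowest located minimum.

The passage of H8 from C8 to C3 costs a barrier in electronic energy above the reactant at its lowest located minimum at ωB97M-V/def2-TZVP//B3LYP-D3(BJ)/def2-SVP in the gas phase that comes to 40.0 kcal/mol. That is our bare electronic entry, and now we walk up the ladder of energies, one rung at a time.

The next rung is zero-point energy, and there the calculation has a barrier in electronic energy with zero-point energy above the reactant at its lowest located minimum at ωB97M-V/def2-TZVP//B3LYP-D3(BJ)/def2-SVP in the gas phase that comes to 37.2 kcal/mol.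

The enthalpy of activation is the enthalpy of the saddle point minus the enthalpy of the reactant, both taken at the same temperature and pressure. On this rung we write a barrier in enthalpy above the reactant at its lowest located minimum at ωB97M-V/def2-TZVP//B3LYP-D3(BJ)/def2-SVP in the gas phase that comes to 36.3 kcal/mol.

Free energy comes next, with every mode treated harmonically, and the board takes a barrier in free energy (harmonic, 1 atm) above the reactant at its lowest located minimum at ωB97M-V/def2-TZVP//B3LYP-D3(BJ)/def2-SVP in the gas phase that comes to 38.6 kcal/mol.

With the low modes handled after Grimme, our entry becomes a barrier in free energy (low modes after Grimme, 1 atm) above the reactant at its lowest located minimum at ωB97M-V/def2-TZVP//B3LYP-D3(BJ)/def2-SVP in the gas phase that comes to 38.2 kcal/mol.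

The standard state is the remaining rung. For the Grimme treatment we now write a barrier in free energy (low modes after Grimme, 1 M) above the reactant at its lowest located minimum at ωB97M-V/def2-TZVP//B3LYP-D3(BJ)/def2-SVP in the gas phase that comes to 38.2 kcal/mol. For the harmonic treatment we write a barrier in free energy (harmonic, 1 M) above the reactant at its lowest located minimum at ωB97M-V/def2-TZVP//B3LYP-D3(BJ)/def2-SVP in the gas phase that comes to 38.6 kcal/mol.

Now we turn to the other end of the path. The step ends with a reaction energy in electronic energy between the minima at the two ends of the path at ωB97M-V/def2-TZVP//B3LYP-D3(BJ)/def2-SVP in the gas phase that comes to 2.4 kcal/mol. The calculation also carries a reaction energy in electronic energy between the minima at the two ends of the path at B3LYP-D3(BJ)/def2-SVP in the gas phase that comes to 4.0 kcal/mol.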